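`CC(C)/[CH:6]=[S+:5]/[O-:1].CC(C)(C)[C:8]#[CH:9]>>CC(C)[C@H:6]1[S:5][O:1][CH:9]=[C:8]1C(C)(C)C`

`CC(C)/[CH:6]=[S+:5]/[O-:1].O=[N+]([O-])c1ccc([C:8]#[CH:9])cc1>>CC(C)[C@H:6]1[S:5][O:1][CH:9]=[C:8]1c1ccc([N+](=O)[O-])cc1`

The pair shown is made of two reactions of a single class: from left to right as drawn, a 1,3-dipolar cycloaddition of a sulfine (a thiocarbonyl oxide) to an alkyne each time.

Both members have the same sulfine on the left-hand side: C6 carries an isopropyl group and a hydrogen and is double-bonded to S5, and S5 carries O1, with a positive formal charge on S5 and a negative one on O1. Beside it, each member has a terminal alkyne, with C8 triple-bonded to C9 and a hydrogen on C9. On the right-hand side of each member stands one neutral molecule with a five-membered ring, made up of C6, S5, O1, C9 and C8. Two bonds are new there: C6-C8 forms between the sulfine carbon and the substituted alkyne carbon, and O1-C9 forms between the oxygen and the terminal alkyne carbon. C6-S5 drops to a single bond, C8-C9 drops to a double bond, and both formal charges are gone.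

The one change from member to member is the group on C8. In the tert-butyl member it is a tert-butyl group, joined through its quaternary carbon. In the 4-nitrophenyl member it is a benzene ring joined through one ring carbon, with a nitro group at the para position. On the left-hand side this group sits on the alkyne carbon C8, and on the right-hand side on the ring carbon C8, so on both sides it stands directly on an atom whose bonds change. The nitro group lies further off, across the benzene ring.

The four numbers rest on the structures optimised at B3LYP-D3(BJ)/def2-SVP; gas phase and electronic energy are common to the four reaction energies; both reaction energies are defined alike: the difference between the separate, relaxed molecules of the two sides, with the left-hand side subtracted; reaction energies are ranked with their signs, the more negative being the lower, and not ranked at 1.0 kcal/mol or less apart.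

The tert-butyl member's reaction energy at B3LYP-D3(BJ)/def2-SVP amounts to -62.8 kcal/mol, the 4-nitrophenyl member's to -67.3 kcal/mol: the 4-nitrophenyl member is lower in reaction energy by 4.5 kcal/mol.

The tert-butyl member has a reaction energy of -42.6 kcal/mol at B3LYP-D3(BJ)/def2-TZVP, the 4-nitrophenyl member one of -47.3 kcal/mol; the 4-nitrophenyl member's reaction energy is the lower of the two, by 4.7 kcal/mol.

The 4-nitrophenyl member's reaction energy less the tert-butyl member's equals the energy of an exchange on paper, in which the 4-nitrophenyl member's reaction runs forwards and the tert-butyl member's backwards.

The tert-butyl member's reaction energy shifts by +20.2 kcal/mol between B3LYP-D3(BJ)/def2-SVP and B3LYP-D3(BJ)/def2-TZVP; the 4-nitrophenyl member's shifts by +20.0 kcal/mol; the difference between the two changes by 0.2 kcal/mol, from -4.5 kcal/mol to -4.7 kcal/mol.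

The count for this class covers 566 pairs built from 461 reactions: signs aside, the median is 18.9 kcal/mol for a reaction energy's shift and 0.6 kcal/mol for a difference's change, and 1.3 kcal/mol bounds the change in eight pairs out of ten; a lower member is named at B3LYP-D3(BJ)/def2-SVP in 435 pairs; at B3LYP-D3(BJ)/def2-TZVP that member stays lower in 389, gives way in none, and the call is too close in 46; that count includes this pair.

On a further pair from this class, take the difference at B3LYP-D3(BJ)/def2-TZVP to be its value at B3LYP-D3(BJ)/def2-SVP: within 1.3 kcal/mol of that value eight times out of ten; in 389 of the 435 ranked pairs the lower member stays the same; one reaction energy alone shifts by 18.9 kcal/mol in the median, at least double the 0.6 kcal/mol of a difference; agreement between the two settings is counted; the accuracy of either level is a separate matter.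

This pair's own difference changes by 0.2 kcal/mol between the two settings, within the rule's 1.3 kcal/mol; the 4-nitrophenyl member stays the lower member, at B3LYP-D3(BJ)/def2-SVP and at B3LYP-D3(BJ)/def2-TZVP.

How often such an estimate holds was counted on some computed cases of the class; for further cases it may hold less often.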